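Start with the groups at the reacting atoms, as drawn in `COC(=O)[CH:3]=[N+:8]=[N-:6].C[C:1](C1CC1)=[S:7]>>COC(=O)[C@@H:3]1[N:8]=[N:6][C@@:1](C)(C2CC2)[S:7]1`. The step drawn here, read from left to right, is a 1,3-dipolar cycloaddition of a diazo compound to a thiocarbonyl group. What do you have on the left? One molecule is methyl diazoacetate, `COC(=O)[CH:3]=[N+:8]=[N-:6]`: C3 carries one hydrogen and the methyl ester group, and it is double-bonded to N8, which bears the formal plus charge, while the end atom N6 bears the formal minus charge. The other is a thioketone, `C[C:1](C1CC1)=[S:7]`: C1 is double-bonded to S7 and carries a methyl group and a cyclopropyl group. Which bonds change? Two bonds form, C3-S7 and N6-C1, and a ring closes through C3, S7, C1, N6 and N8 in `COC(=O)[C@@H:3]1[N:8]=[N:6][C@@:1](C)(C2CC2)[S:7]1`. C3-N8 drops to a single bond, and S7-C1 drops to a single bond. And the formal charges? The product as drawn has none on N8 or N6. What is new at the carbons? C3 and C1 are both stereocentres there, each drawn with a defined configuration. The zero of every barrier is the separated molecules; every barrier here is an electronic energy at B3LYP-D3(BJ)/def2-SVP; every structure stays as optimised in the gas phase; a solvent model changes the energy alone. For this step a barrier of 7.8 kcal/mol in the gas phase stands beside one of 10.0 kcal/mol in a conductor-like polarizable continuum model of acetonitrile; the shift with the change of medium is +2.2 kcal/mol. In the class as counted, 46 steps, the same change of medium shifts the barrier by +1.8 kcal/mol in the median, and by +0.8 kcal/mol to +2.6 kcal/mol in eight of ten; this step is one of the counted; it lies within that span. For a further step that belongs to this class, add 1.8 kcal/mol to its barrier in the gas phase to estimate the one in the conductor-like model of acetonitrile; that estimate has a margin of 1.0 kcal/mol, the span's greatest distance from the median; the margin is as wide as the shift scatters in the class and says nothing of a model's accuracy; with 1.0 kcal/mol of margin on 1.8 kcal/mol, eight cases of ten share the sign of the shift, while its size runs from +0.8 kcal/mol to +2.6 kcal/mol. On the present step 7.8 kcal/mol plus 1.8 kcal/mol comes out at 9.6 kcal/mol, while the conductor-like model of acetonitrile gives 10.0 kcal/mol; the two lie 0.4 kcal/mol apart, inside the margin; with nothing added the gap would be 2.2 kcal/mol.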